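In the reaction `CC(C)/[CH:2]=[S+:8]/[O-:5].COC(=O)[CH:6]=[CH2:7]>>COC(=O)[C@H:6]1[C@H:2](C(C)C)[S:8][O:5][CH2:7]1` an isopropyl group and one hydrogen sit on C2, the carbon end of the chain C2, S8, O5, while a methyl ester group and one hydrogen sit on C6 of the alkene, next to the methylene end C7. The step drawn here, read from left to right, is a 1,3-dipolar cycloaddition of a sulfine (a thiocarbonyl oxide) to an alkene. The sulfine is drawn with a double bond between C2 and S8, a formal positive charge on S8 and a formal negative charge on O5, which is singly bonded to S8. The alkene partner has its double bond between C6 and C7, and the carbonyl carbon of the ester is attached directly to C6. Beside C2 stands the branching carbon of the isopropyl group, which bears two methyl groups. Two bonds form: C2-C6 joins the isopropyl-bearing carbon to the ester-bearing carbon, and O5-C7 joins the oxygen to the methylene end. C2-S8 drops to a single bond, and C6-C7 drops to a single bond. S8-O5 is drawn as a single bond on both sides of the arrow. The product is an uncharged five-membered ring containing sulfur and oxygen as neighbours, with the isopropyl group on C2 and the ester group on C6 as its two substituents, and with C2 and C6 drawn as stereocentres. At the saddle point the reacting atoms form a ring of five atoms, in an exo arrangement, with the ester carbonyl group s-trans to the C6-C7 double bond. Counted from the separated molecules: electronic energies, gas phase, geometries from B3LYP-D3(BJ)/def2-SVP throughout. This step's barrier is 14.1 kcal/mol at B3LYP/def2-SVP and 4.4 kcal/mol at B3LYP-D3(BJ)/def2-SVP: it moves by -9.7 kcal/mol. For that change the class's median is -10.3 kcal/mol over 435 steps computed alike; eight of ten lie between -12.5 kcal/mol and -8.1 kcal/mol; this step lies inside that span. The barrier at B3LYP/def2-SVP with the class's median added came within 2.2 kcal/mol of the barrier at B3LYP-D3(BJ)/def2-SVP in eight of ten or more of these steps: allow for as much on a next step of the class. On this step itself 14.1 kcal/mol with the median added gives 3.8 kcal/mol, 0.6 kcal/mol from the 4.4 kcal/mol at B3LYP-D3(BJ)/def2-SVP: within that allowance; without the median added the miss is 9.7 kcal/mol; this step is one of the 435 steps counted. The def2-SVP basis is too small for the bonds of oxidised sulfur. This step's barrier is better taken from ωB97M-V/def2-TZVP, which on the same geometries gives 16.5 kcal/mol.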